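Look at the two molecules as drawn, `C[C:4]#[N+:9][S-:1]` and `C[C:3](C)=[CH:7]c1ncco1`. In the sulfur-bearing molecule, C4 carries a methyl group and is triple-bonded to N9, and N9 is joined to S1, with a formal plus on N9 and a formal minus on S1. In its partner, C3 carries two methyl groups, while C7, at the other end of the double bond, carries one hydrogen and the oxazole ring. So the two ends of the alkene are different, and the two ends of the other molecule are different too: one is a carbon, the other a sulfur. That leaves two ways to join them up.

What are they? On the path named methyl-bearing carbon at sulfur, `C[C:4]#[N+:9][S-:1].C[C:3](C)=[CH:7]c1ncco1>>C[C:4]1=[N:9][S:1][C:3](C)(C)[C@@H:7]1c1ncco1`, C4-C7 forms and S1-C3 forms, and the product is `C[C:4]1=[N:9][S:1][C:3](C)(C)[C@@H:7]1c1ncco1`. Here you find C3, with its two methyl groups, bonded to sulfur. On the path named methyl-bearing carbon at carbon, `C[C:4]#[N+:9][S-:1].C[C:3](C)=[CH:7]c1ncco1>>C[C:4]1=[N:9][S:1][C@H:7](c2ncco2)[C:3]1(C)C`, C4-C3 forms and S1-C7 forms, and the product is `C[C:4]1=[N:9][S:1][C@H:7](c2ncco2)[C:3]1(C)C`. On both paths, C4-N9 drops to a double bond and C3-C7 drops to a single bond. Each product holds a new five-membered ring. The atoms are the same, and the fork lies in which carbon meets which end.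

So three questions are open. How far have the new bonds come at each transition state? How high is each barrier? And what sets the two transition states apart?

One convention for what comes next: bond orders are Wiberg bond orders in the IAO basis, at B3LYP-D3(BJ)/def2-SVP. Start with the path that puts C3 on S1. The optimised structure has C4-C7 at 2.24 Å and S1-C3 at 2.60 Å at the transition state of the methyl-bearing carbon at sulfur path. How far have those bonds come? On average the two forming bonds stand at 32% of their change in bond order. And which of the two new bonds has come further? S1-C3 and C4-C7 are about equally far along at the transition state of the methyl-bearing carbon at sulfur path.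

Now turn to the path that puts C3 on C4. Its optimised structure has C4-C3 at 2.19 Å and S1-C7 at 2.79 Å at the transition state of the methyl-bearing carbon at carbon path. How far have these bonds come? In the calculation, on average the two forming bonds stand at 29% of their change in bond order.

For the second question you need energies. Unless something else is named, an energy here is an electronic energy at ωB97M-V/def2-TZVP on geometries from B3LYP-D3(BJ)/def2-SVP in the gas phase, and a barrier is counted from the separated molecules. How high are the two barriers, then? In the calculation, going from the methyl-bearing carbon at sulfur path to the methyl-bearing carbon at carbon path raises the barrier in electronic energy above the separated molecules at ωB97M-V/def2-TZVP//B3LYP-D3(BJ)/def2-SVP in the gas phase by 3.0 kcal/mol, from 10.3 kcal/mol to 13.3 kcal/mol. Where does that leave the fork? The methyl-bearing carbon at sulfur path is favoured over the methyl-bearing carbon at carbon path, of the paths computed.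

What sets the two transition states apart? Begin with the bond change each has made: the mean share of their change in bond order that the two forming bonds have made at the transition state of the methyl-bearing carbon at sulfur path, 32%, and that at the transition state of the methyl-bearing carbon at carbon path, 29%, are about the same. Where on the way from reactants to product do they stand? The transition state is early in both paths. How evenly do the two new bonds come along on each path? Here, the synchronicity at the transition state of the methyl-bearing carbon at sulfur path, 0.94, is larger than that at the transition state of the methyl-bearing carbon at carbon path, 0.84.

What of the two products? The reaction energy in electronic energy between the separate, relaxed molecules of the two sides at ωB97M-V/def2-TZVP//B3LYP-D3(BJ)/def2-SVP in the gas phase on the methyl-bearing carbon at carbon path, -44.6 kcal/mol, is higher than that on the methyl-bearing carbon at sulfur path, -46.3 kcal/mol.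

Last, hold the gap you have already seen against this one: the barrier in electronic energy above the separated molecules at B3LYP-D3(BJ)/def2-SVP in the gas phase on the methyl-bearing carbon at sulfur path, 6.2 kcal/mol, is lower than that on the methyl-bearing carbon at carbon path, 7.8 kcal/mol.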